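`C[CH:5]=[CH2:7].C1CCC([C:6](=[O:9])[O:3][OH:4])C1`

Let us keep one position on the board, the group on C5 of the alkene, and try four things there: methyl, hydrogen, trifluoromethyl and cyanomethyl. We draw the four alkenes in that order: `C=CC`, `C=C`, `C=CC(F)(F)F` and `C=CCC#N`. The partner stays the same each time, the peroxy acid `[O:9]=[C:6]([O:3][OH:4])C1CCCC1`, with a cyclopentane ring bonded to C6.

Here is the whole event for the methyl member, with labels on the reacting atoms: `C[CH:5]=[CH2:7].C1CCC([C:6](=[O:9])[O:3][OH:4])C1>>C[C@@H:5]1[CH2:7][O:4]1.C1CCC([C:6]([OH:9])=[O:3])C1`. Let us read it from left to right. O4 is the end oxygen of the peroxy group, and it carries H4. C7-O4 forms and C5-O4 forms, and these two new bonds close a ring on the alkene carbons. O4-O3 breaks. O4-H4 breaks and H4-O9 forms, with H4 passing over to O9, the oxygen drawn double on C6. C7-C5 drops to a single bond, O3-C6 rises to a double bond, and C6-O9 drops to a single bond. On the right we write `C[C@@H]1CO1`, whose ring has three atoms, and the carboxylic acid `O=C(O)C1CCCC1`. The same bonds form and break in the other three members.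

What differs, then, and where does it sit? It sits on one carbon of the alkene, bonded directly to a reacting atom. C7 is a methylene end in every member. In the hydrogen member C5 and C7 are both methylene ends. In the other three, C5 carries one hydrogen and one carbon group, and we can sort those three by what stands on that carbon: three hydrogens in the methyl member, three fluorines in the trifluoromethyl member, two hydrogens and a cyano group in the cyanomethyl member. The fluorine atoms stand two bonds from C5, and the nitrogen of the cyano group stands three bonds from it. In each product the group stays on C5, by then a ring atom, as in `FC(F)(F)[C@H]1CO1` and `N#CC[C@@H]1CO1`.

Two questions are open. How high is the climb for each member? And which other quantity changes from member to member along with that height: the energy of the whole reaction, a distance at the saddle point, the progress of a bond, a charge?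

We fix our terms here: unless something else is named, barriers are counted from the separated molecules and given in electronic energy, in the gas phase, at ωB97M-V/def2-TZVP//B3LYP-D3(BJ)/def2-SVP. In rising order of the barrier in electronic energy above the separated molecules at ωB97M-V/def2-TZVP//B3LYP-D3(BJ)/def2-SVP in the gas phase: the methyl member, 24.4 kcal/mol; the hydrogen member, 26.8 kcal/mol; the cyanomethyl member, 28.0 kcal/mol; the trifluoromethyl member, 31.2 kcal/mol. Across the series the calculation gives a range of 6.8 kcal/mol between the lowest and the highest value of the barrier in electronic energy above the separated molecules at ωB97M-V/def2-TZVP//B3LYP-D3(BJ)/def2-SVP in the gas phase in the series. Beside that stands a range of 5.4 kcal/mol between the lowest and the highest value of the barrier in electronic energy above the separated molecules at B3LYP-D3(BJ)/def2-SVP in the gas phase in the series.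

Now we hold other quantities against that order, one at a time, and we begin with the reaction energies. The calculation has a reaction energy for the methyl member of -49.3 kcal/mol in electronic energy between the separate, relaxed molecules of the two sides at ωB97M-V/def2-TZVP//B3LYP-D3(BJ)/def2-SVP in the gas phase. Next to it we write a reaction energy for the hydrogen member of -47.4 kcal/mol in electronic energy between the separate, relaxed molecules of the two sides at ωB97M-V/def2-TZVP//B3LYP-D3(BJ)/def2-SVP in the gas phase. The board also takes a reaction energy for the trifluoromethyl member of -47.5 kcal/mol in electronic energy between the separate, relaxed molecules of the two sides at ωB97M-V/def2-TZVP//B3LYP-D3(BJ)/def2-SVP in the gas phase. Last comes a reaction energy for the cyanomethyl member of -48.5 kcal/mol in electronic energy between the separate, relaxed molecules of the two sides at ωB97M-V/def2-TZVP//B3LYP-D3(BJ)/def2-SVP in the gas phase. Does the reaction energy go along with the barrier here?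

Among the four members, in two of the three pairs that differ in both, the lower barrier in electronic energy above the separated molecules at ωB97M-V/def2-TZVP//B3LYP-D3(BJ)/def2-SVP in the gas phase goes with the lower reaction energy between the separate, relaxed molecules of the two sides, in the other one with the higher: the two do not go one way together; in three further pairs the barrier differs though the reaction energy does not.

Now a distance at the saddle point. How long is the new bond at the methylene end? In rising order of the length of C7-O4 at the transition state: the trifluoromethyl member, 1.88 Å; the hydrogen member, 2.02 Å; the methyl member, 2.06 Å; the cyanomethyl member, 2.13 Å. Does that distance go along with the barrier?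

Among the four members, in four of the six pairs that differ in both, the lower barrier in electronic energy above the separated molecules at ωB97M-V/def2-TZVP//B3LYP-D3(BJ)/def2-SVP in the gas phase goes with the longer C7-O4 distance at the transition state, in the other two with the shorter: the two do not go one way together.

From here on, the bond orders are of Wiberg's kind, in the IAO basis and the charges are IAO charges, at B3LYP-D3(BJ)/def2-SVP.

Where on the path does the saddle point stand? The transition state is early in all four members. Which bonds have moved at that point, and by how much? For the bond to the methylene end, in rising order of the share of its change in bond order that C7-O4 has made at the transition state: the cyanomethyl member, 34%, and the methyl member, 36%, and the hydrogen member, 38%, about the same; the trifluoromethyl member, 47%. The partner bond at C5 gets its own reading, member by member. C5-O4 stands at 33% of its change in bond order at the transition state of the methyl member, and C5-O4 stands at 37% of its change in bond order at the transition state of the hydrogen member. C5-O4 stands at 33% of its change in bond order at the transition state of the trifluoromethyl member, and C5-O4 stands at 40% of its change in bond order at the transition state of the cyanomethyl member. How do the two new bonds to O4 stand against each other? At the transition state of the methyl member, C7-O4 and C5-O4 are about equally far along, and C7-O4 and C5-O4 are about equally far along at the transition state of the hydrogen member.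

Now the bond that breaks between the two oxygens. O4-O3 stands at 48% of its change in bond order at the transition state of the methyl member, and O4-O3 stands at 49% of its change in bond order at the transition state of the trifluoromethyl member. At the transition state of the trifluoromethyl member, O4-O3 and C7-O4 are about equally far along.

And H4, on its way from O4 to O9? H4-O9 stands at 19% of its change in bond order at the transition state of the trifluoromethyl member, and O4-H4 stands at 18% of its change in bond order. H4-O9 and O4-H4 are about equally far along at the transition state of the trifluoromethyl member. At the transition state of the methyl member, O4-O3 is further along than H4-O9, and O4-O3 is further along than O4-H4 at the transition state of the methyl member. O4-O3 is further along than H4-O9 at the transition state of the cyanomethyl member. The distances belong on the board too. The optimised structures have H4-O9 at 1.59 Å at the transition state of the methyl member and H4-O9 at 1.57 Å at the transition state of the hydrogen member. They also have H4-O9 at 1.52 Å at the transition state of the trifluoromethyl member and H4-O9 at 1.55 Å at the transition state of the cyanomethyl member.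

Last, the charges on the two alkene carbons, C7 and then C5, the carbon that bears the group. In rising order of the charge on C7 at the transition state: the cyanomethyl member, -0.20 e, and the methyl member, -0.20 e, about the same; the hydrogen member, -0.17 e; the trifluoromethyl member, -0.14 e. In rising order of the charge on C5 at the transition state: the hydrogen member, -0.17 e; the trifluoromethyl member, -0.12 e; the methyl member, 0.00 e, and the cyanomethyl member, 0.01 e, about the same. Does the charge on C5 at the transition state go along with the barrier?

Among the four members, in three of the five pairs that differ in both, the lower barrier in electronic energy above the separated molecules at ωB97M-V/def2-TZVP//B3LYP-D3(BJ)/def2-SVP in the gas phase goes with the more positive charge on C5 at the transition state, in the other two with the more negative: the two do not go one way together; in one further pair the barrier differs though that charge does not.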